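In `c1cc([C:6]#[CH:3])ccn1` a pyridine ring stands on C6 of a terminal triple bond, and the other carbon of that triple bond, C3, carries one hydrogen. In `C[S:5][OH:2]` S5 bears a methyl group and O2, and O2 bears H2, the one hydrogen on that oxygen. The reacting atoms of this second molecule therefore sit side by side: sulfur joined directly to oxygen, oxygen joined directly to hydrogen. In both products the sulfur keeps its oxygen and its methyl group.

Two additions across the triple bond are open, and they differ in which carbon takes which atom. In one, S5 bonds to C3 and H2 goes to C6, giving `C[S@:5](/[CH:3]=[CH:6]/c1ccncc1)=[O:2]`. In the other, S5 bonds to C6 and H2 goes to C3, giving `C[S@:5]([C:6](c1ccncc1)=[CH2:3])=[O:2]`. In the first product the ring and the sulfur stand on different carbons of the double bond; in the second they share a carbon. Each path makes two new bonds, one from carbon to sulfur and one from carbon to hydrogen, and each breaks O2-H2.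

Three things are open. How far have the changing bonds come at each transition state? How high does each barrier stand? And what tells the two transition states apart?

For the description of these structures, the charges are IAO charges and the bond orders are of Wiberg's kind, in the IAO basis, at B3LYP-D3(BJ)/def2-SVP. Taking the branch to C3, the optimised structure has C6-H2 at 1.57 Å and C3-S5 at 2.22 Å and O2-H2 at 1.10 Å at the transition state of the sulfur at less substituted carbon path. On the branch to C6, the calculation finds C3-H2 at 1.48 Å and C6-S5 at 2.38 Å and O2-H2 at 1.14 Å at the transition state of the sulfur at more substituted carbon path.

Now the energies. For all of them, unless the sentence names something else, read every energy as electronic energy at ωB97M-V/def2-TZVP on geometries from B3LYP-D3(BJ)/def2-SVP in the gas phase and every barrier as measured from the separated molecules. The two branches leave from one pair of molecules, and the barrier in electronic energy above the separated molecules at ωB97M-V/def2-TZVP//B3LYP-D3(BJ)/def2-SVP in the gas phase on the sulfur at more substituted carbon path, 12.1 kcal/mol, and that on the sulfur at less substituted carbon path, 13.1 kcal/mol, are about the same. Expressed as a gap, the barrier in electronic energy above the separated molecules at ωB97M-V/def2-TZVP//B3LYP-D3(BJ)/def2-SVP in the gas phase of the sulfur at less substituted carbon path and that of the sulfur at more substituted carbon path lie 1.0 kcal/mol apart, which counts as about the same. The sulfur at more substituted carbon path and the sulfur at less substituted carbon path lie too close to name a winner. Turning to the products, the reaction energy in electronic energy between the separate, relaxed molecules of the two sides at ωB97M-V/def2-TZVP//B3LYP-D3(BJ)/def2-SVP in the gas phase on the sulfur at more substituted carbon path, -31.6 kcal/mol, and that on the sulfur at less substituted carbon path, -31.5 kcal/mol, are about the same.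

What, then, separates the two transition states? Begin with the bond that breaks, O2-H2, common to both branches. O2-H2 at the transition state of the sulfur at less substituted carbon path, 1.10 Å, is shorter than that bond at the transition state of the sulfur at more substituted carbon path, 1.14 Å. How do the three changing bonds stand against one another within each structure? On the branch to C3, at the transition state of the sulfur at less substituted carbon path, C6-H2 is less advanced than C3-S5, and at the transition state of the sulfur at less substituted carbon path, O2-H2 is less advanced than C3-S5. For the hydrogen in transit on that branch, O2-H2 and C6-H2 are about equally far along at the transition state of the sulfur at less substituted carbon path. For the hydrogen in transit on the branch to C6, O2-H2 and C3-H2 are about equally far along at the transition state of the sulfur at more substituted carbon path. As for the position of the two structures along their paths, the transition state is early in both paths.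

Where does the charge sit on the atoms that receive the new bonds? The sulfur comes first in this question. The charge on S5 at the transition state of the sulfur at less substituted carbon path, 0.70 e, is more positive than that at the transition state of the sulfur at more substituted carbon path, 0.62 e. On the branch to C3, the two carbons of the former triple bond show a charge of -0.23 e on C3 at the transition state of the sulfur at less substituted carbon path and a charge of -0.18 e on C6. On the branch to C6, the same two carbons show a charge of -0.04 e on C6 at the transition state of the sulfur at more substituted carbon path and a charge of -0.34 e on C3. At the oxygen and the hydrogen in transit, the two paths are about the same in the charge on O2 and the charge on H2, all at the transition state.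

The last comparison takes the two transition states at the level of the geometries, where the barrier in electronic energy above the separated molecules at B3LYP-D3(BJ)/def2-SVP in the gas phase on the sulfur at more substituted carbon path, 6.1 kcal/mol, is lower than that on the sulfur at less substituted carbon path, 8.9 kcal/mol.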